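The bonds to be made and broken are read off the reaction as drawn: `[CH2:3]=[N+:1]=[N-:6].CC[C:2]#[C:7]C(=O)OC>>CC[C:2]1=[C:7](C(=O)OC)[CH2:3][N:1]=[N:6]1`. The step drawn here, read from left to right, is a 1,3-dipolar cycloaddition of a diazo compound to an alkyne. Diazomethane supplies a chain of three atoms: the methylene carbon C3, the central nitrogen N1 with a formal positive charge, and the terminal nitrogen N6 with a formal negative charge. The second molecule is an internal alkyne, its triple bond running between C2, which bears an ethyl group, and C7, which bears a methyl ester group through the carbonyl carbon. Two bonds form: C3-C7 joins the methylene end to the ester-bearing alkyne carbon, and N6-C2 joins the terminal nitrogen to the ethyl-bearing one. No bond breaks outright; C3-N1 drops to a single bond, and C7-C2 drops to a double bond. The product is a five-membered ring without formal charges, and C3 is its only ring atom that carries hydrogen. The level is B3LYP-D3(BJ)/def2-SVP throughout, and the kind of energy is electronic; barriers are heights above the separated molecules; no structure was relaxed in a solvent model: each such model acts on the gas-phase geometries as they are. The barrier of this step is 12.0 kcal/mol in a conductor-like polarizable continuum model of acetonitrile, 11.6 kcal/mol in the SMD (solvation model based on density) continuum model of acetonitrile, and the shift is -0.4 kcal/mol. Looking at all 520 counted steps of this class, this change of model moves the barrier by -0.8 kcal/mol in the median; -1.3 kcal/mol to -0.2 kcal/mol covers eight of ten steps; this step belongs to those counted and lies within that span. Where a further step of this class comes in, take 0.8 kcal/mol off its barrier in the conductor-like model of acetonitrile to estimate the one in the SMD model of acetonitrile, the margin being 0.6 kcal/mol, the farthest that the span runs from its median; the margin takes up the spread of the shift: how near a continuum model comes to a real solvent is another matter; the margin of this class is larger than half of its median shift (0.6 kcal/mol against 0.8 kcal/mol): in eight of ten counted steps the barrier shifts the same way, by -1.3 kcal/mol at one end and -0.2 kcal/mol at the other. On the present step 12.0 kcal/mol less 0.8 kcal/mol comes out at 11.2 kcal/mol, while the SMD model of acetonitrile gives 11.6 kcal/mol; the gap, 0.4 kcal/mol, lies inside the margin; with nothing taken off the gap would be the same, 0.4 kcal/mol.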